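Question: trace the step drawn as `C=C[N:9]=[N+:2]=[N-:7].C1CC[C:1](=[CH2:5])C1>>C=C[N:9]1[N:2]=[N:7][CH2:5][C:1]12CCCC2` along its path, from the reactant end to the product end, and state where the transition state lies and how high it stands.

Answer: at the reactant end, the azide `C=C[N:9]=[N+:2]=[N-:7]` and the alkene `C1CC[C:1](=[CH2:5])C1` are drawn as two partners. The azide is a chain of three nitrogen atoms, N9, N2 and N7, with a vinyl group on N9, the formal positive charge on N2 and the formal negative charge on N7. N9-N2 and N2-N7 are both drawn as double bonds. The alkene has its double bond C1-C5 outside a five-membered carbocycle: C1 is a ring atom and C5 is a methylene end.

The step drawn here, read from left to right, is a 1,3-dipolar cycloaddition of an azide to an alkene.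

Two new bonds are drawn, N9-C1 and N7-C5. The product `C=C[N:9]1[N:2]=[N:7][CH2:5][C:1]12CCCC2` holds a five-membered ring of N9, N2, N7, C5 and C1. C1 stands in both rings, as a spiro centre, and the vinyl group stays on N9. N9 then has three neighbours: the vinyl carbon, N2 and C1. C5 becomes a methylene group between N7 and C1 in the new ring. In the drawn product C1-C5 drops to a single bond, and so does N9-N2.

Two conventions apply from here on. Unless something else is named, an energy here is an electronic energy at B3LYP-D3(BJ)/def2-SVP in the gas phase, and a barrier is counted from the complex of the two partners. Bond orders are Wiberg bond orders in the IAO basis.

How far apart do N9 and C1, and N7 and C5, stand on the climb towards the transition state? Once 27% of the stretch of the path in which the bonds change lies behind, the electronic energy at B3LYP-D3(BJ)/def2-SVP in the gas phase has come to 18.1 kcal/mol above the complex of the two partners; N9-C1 measures 2.39 Å (bond order 0.16), N7-C5 measures 2.22 Å (0.24).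

Where on the path does the transition state itself lie? The transition state is reached at 41% of the stretch of the path in which the bonds change.

And how high does it stand? The calculation gives a 19.7 kcal/mol barrier at B3LYP-D3(BJ)/def2-SVP in the gas phase, in electronic energy, above the complex of the two partners, and beside it stands a 24.9 kcal/mol barrier at ωB97M-V/def2-TZVP//B3LYP-D3(BJ)/def2-SVP in the gas phase, in electronic energy, above the complex of the two partners.

How far have the bond changes come at that saddle point? Judged by how far the bond changes have come at the transition state, 36% on average (under 40% early, over 60% late), the transition state is early; the per cent of the stretch says where it lies on the way, which is another measure. For the shape of the profile, the path runs in one stage.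

Past the saddle point, the atoms to look at are again N9, C1, N7 and C5. What do these two pairs measure towards the close of the stretch? Once 98% of the stretch of the path in which the bonds change lies behind, the electronic energy at B3LYP-D3(BJ)/def2-SVP in the gas phase has come to 11.1 kcal/mol below the complex of the two partners; N9-C1 measures 1.66 Å (bond order 0.84), N7-C5 measures 1.49 Å (0.99).

The point at 98% of that stretch is not the path's end: its energy stands 9.4 kcal/mol above the minimum at the product end of the path. The whole step comes with a -20.5 kcal/mol reaction energy at B3LYP-D3(BJ)/def2-SVP in the gas phase, in electronic energy, between the minima at the two ends of the path.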